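Methyl member: `C/[CH:6]=[CH:8]/[CH2:9][B:5](Cl)Cl>>C[C@@H:6]([CH:8]=[CH2:9])[B:5](Cl)Cl`

Trimethylsilyl member: `C[Si](C)(C)/[CH:6]=[CH:8]/[CH2:9][B:5](Cl)Cl>>C[Si](C)(C)[C@H:6]([CH:8]=[CH2:9])[B:5](Cl)Cl`

The two reactions shown share their class: either one, taken from left to right as drawn, is a 1,3-borotropic shift of an allylboron compound.

Same in both: boron B5 with its two chlorines, and the three-carbon chain C9, C8, C6. On the left-hand side of each reaction, B5 is bonded to the methylene end C9, and the double bond lies between C8 and C6. On the right-hand side, B5 is bonded to C6, and the double bond lies between C9 and C8, a terminal vinyl group on C6. New bond: B5-C6. Broken bond: B5-C9. C8-C6 drops to a single bond, and C9-C8 rises to a double bond. The one change between the members is the group on C6: the methyl member has a methyl group there, and the trimethylsilyl member has a trimethylsilyl group, bonded through its silicon. On both sides, then, the group sits directly on an atom whose bonds change. On the left-hand side, C6 is an alkene carbon holding the group and one hydrogen, at the chain end opposite boron. On the right-hand side, the group shares C6 with B5, C8 and a hydrogen, and C6 is drawn as a stereocentre in both products.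

Either member's reaction energy is a difference between the reactant and the product, each at its lowest located minimum: right-hand side less left-hand side; lower means further towards the negative; at 1.0 kcal/mol or less apart, two reaction energies are too close to call; what is compared throughout is the electronic reaction energy in the gas phase; structures are not part of the comparison: reactants and products are those optimised at B3LYP-D3(BJ)/def2-SVP for both levels.

At M06-2X/def2-TZVP the methyl member shows a reaction energy of 3.0 kcal/mol, the trimethylsilyl member one of -5.3 kcal/mol; the difference comes to 8.3 kcal/mol, and the lower value belongs to the trimethylsilyl member.

The reaction energies at ωB97M-V/def2-TZVP are 2.8 kcal/mol (the methyl member) and -4.9 kcal/mol (the trimethylsilyl member): a difference of 7.7 kcal/mol, and the trimethylsilyl member lies lower.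

The difference, the trimethylsilyl member's reaction energy less the methyl member's, is what a formal exchange would cost or give: the trimethylsilyl member's reaction forwards together with the methyl member's backwards.

Putting ωB97M-V/def2-TZVP in place of M06-2X/def2-TZVP shifts the methyl member's reaction energy by -0.2 kcal/mol and the trimethylsilyl member's by +0.4 kcal/mol; the difference was -8.3 kcal/mol and becomes -7.7 kcal/mol: a change of 0.6 kcal/mol.

For 130 counted pairs from 95 reactions of the class, 0.6 kcal/mol is the median size of a difference's change, 0.4 kcal/mol that of a reaction energy's shift; in eight pairs out of ten the change is 1.0 kcal/mol or less; 99 pairs can be ranked at M06-2X/def2-TZVP, and at ωB97M-V/def2-TZVP the ranking is unchanged in 95, reversed in none and lost, as too close, in 4; the pairs counted for the class include this pair.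

In the case of one more pair from this class, the difference at ωB97M-V/def2-TZVP can be put equal to the one at M06-2X/def2-TZVP, a rule that is off by 1.0 kcal/mol or less eight times out of ten; the ranking is kept in 95 of 99 ranked pairs; in this class one reaction energy alone shifts no more than a difference changes: 0.4 kcal/mol against 0.6 kcal/mol in the median; the counts compare one setting with the other and give no verdict on either level.

This pair: a change of 0.6 kcal/mol in the difference, within the 1.0 kcal/mol that covers eight pairs in ten; the ranking is the same both times: the trimethylsilyl member lies lower at M06-2X/def2-TZVP and at ωB97M-V/def2-TZVP.

How often such an estimate holds was counted on some computed cases of the class; for further cases it may hold less often.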